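`N[O:1][CH3:4].C/[CH:8]=[CH:3]\C>>C[CH:8]([C@@H:3](C)[O:1]N)[CH3:4]` Which labelled atom of the methoxy group or of the alkene carries additional negative charge at the transition state?

The first partner, `N[O:1][CH3:4]`, is a methoxyamine in which the oxygen O1 joins an amino group to the methyl carbon C4. The second partner, `C/[CH:8]=[CH:3]\C`, is a butene whose double bond C3-C8 carries one methyl group at each end. In the product `C[CH:8]([C@@H:3](C)[O:1]N)[CH3:4]` the methyl group and the aminooxy group sit on neighbouring carbons. Two bonds form, C4-C8 and O1-C3, and one bond, C4-O1, breaks, while C3-C8 drops to a single bond. The reacting atoms O1, C4, C8 and C3 make up a ring of four atoms at the transition state. In the calculation, at the reactant end of the path the two partners lie side by side in one complex.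

In the order reactant end of the path, transition state, product end, the bonds that change have these Wiberg orders (IAO basis, at B3LYP-D3(BJ)/def2-SVP): C4-C8 0.00, 0.43, 1.01; O1-C3 0.00, 0.40, 0.94; C4-O1 0.98, 0.43, 0.00; C3-C8 1.92, 1.42, 0.98.

With the methyl group held between the oxygen and the alkene carbon, the synchronicity at the transition state is 0.90: it is counted only over the bonds that form or break (C4-C8, O1-C3 and C4-O1), not over those that only change their order, and 1 would mean that all of them have gone through the same share of their change in bond order.

In e, and in the order reactant end of the path, transition state, product end, the labelled atoms bear these IAO charges, at B3LYP-D3(BJ)/def2-SVP: C4 -0.15, -0.31, -0.38; O1 -0.32, -0.34, -0.31; C3 -0.13, 0.00, 0.10; C8 -0.14, -0.16, -0.08.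

C4 is the carbon of the methyl group, bonded to O1 in the methoxyamine and to C8 in the product, and among the labelled atoms C4 has become more negative by 0.16 e on the way to the transition state, more than any other. C3 is the alkene carbon that receives the oxygen O1 of the aminooxy group; it bears one methyl group and one hydrogen, and among the labelled atoms C3 has become more positive by 0.13 e on the way to the transition state, more than any other. For the four atoms of the ring, the methyl carbon, the oxygen and the two alkene carbons, about half of the shift in charge on the labelled atoms is done by the transition state.

Passing the methyl group from O1 to C8 while O1 binds to C3 has, by the calculation, a barrier of 76.8 kcal/mol in electronic energy above the separated molecules at ωB97M-V/def2-TZVP//B3LYP-D3(BJ)/def2-SVP in the gas phase.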